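A: Shown `c1cccc(c1)C[C@@H](Cl)C1[C@@H](O)[C@@H](C[C@](C=1)(O)[C@]([O-:5])([NH2+:8]CCC)OCC(F)(F)F)O.c1cc[nH:2][c:7](c1)=[O:4]>>O[C@@H]1C[C@](O)([C@@]([OH:5])(OCC(F)(F)F)[NH:8]CCC)C=C([C@H]1O)[C@@H](Cc1ccccc1)Cl.[n:2]1[c:7]([OH:4])cccc1`, the forecaster thought that the pyridone would bridge the two charged ends of the substrate.

B: What can be read off the drawing itself?

A: The substrate carries a positive charge on N8 and a negative charge on O5. Two bonds form, O5-H2 and H8-O4, and two break, N8-H8 and N2-H2. In the products N8 and O5 are neutral, O5 bears the former H2 and O4 bears the former H8. O4-C7 falls to a single bond.

B: What did the forecaster make of those charges?

A: The forecaster judged the charge-separated substrate to be a very high-energy species. The alkoxide should be strongly basic, and the ammonium should be a strong acid. The trifluoroethoxy group and the neighbouring hydroxyl should temper that basicity somewhat.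

B: And the energy of the step?

A: Neutralising the charges should release a great deal of energy. The cost of turning the pyridone into its hydroxy tautomer should offset only part of that. The forecaster concluded that the barrier should be very low. It expected only light atoms to move, with small heavy-atom reorganisation.

B: Where should H2 stand at the saddle point?

A: The forecaster reasoned that a strong attraction in the reactants would hold H2 close to O5 and stretch N2-H2. It judged O5 to be the stronger driving partner. It expected an early transition state from so much released energy. H2 should then sit near the midpoint, slightly closer to N2 than to O5.

B: Now the calculation. What kind of step is this?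

A: What happens here is a proton relay via 2-pyridone that turns a zwitterionic tetrahedral adduct into the neutral one.

B: And what stands behind the numbers?

A: The structures and energies are those of a neural network potential, OrbMol v2. Counting starts at the minimum on the reactant side, in gas-phase electronic energy, except where stated; in that minimum the molecules lie together as one complex. The barrier is that of one starting conformer.

B: How high is the saddle point?

A: The computation yields a barrier of 6.5 kcal/mol. The blind guess of 3.0 kcal/mol for the barrier lies 3.5 kcal/mol under the calculated value.

B: Take the bond that breaks at N2.

A: The optimised structures give N2-H2 of length 1.04 Å at the start of the path and an N2-H2 distance of 1.40 Å in the transition state. The guess of 1.20 Å for N2-H2 is 0.20 Å shorter than the calculated value.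

B: And the other bond that breaks?

A: The reactant side shows N8-H8 of length 1.05 Å in the path's first minimum. N2-H2 in the transition state, 1.40 Å, is longer than N8-H8, 1.13 Å.

B: How do the bonds read beyond their lengths?

A: Wiberg bond orders stem from GFN2-xTB. The saddle point carries an N2-H2 bond order of 0.31 at the transition state and an N8-H8 bond order of 0.64.

B: What about the pyridone oxygen O4?

A: Its two bonds show an H8-O4 bond order of 0.24 and an O4-C7 bond order of 1.35. For H8-O4 the distances are an H8-O4 distance of 1.42 Å in the transition state and an H8-O4 distance of 0.99 Å at the path's product end.

B: That leaves the new bond at O5.

A: The transition state has an O5-H2 bond order of 0.55 at the saddle point. The product side has O5-H2 measuring 1.00 Å at the path's product end, and the saddle point has an O5-H2 distance of 1.12 Å in the transition state. The forecast of 1.32 Å for O5-H2 is 0.20 Å longer than the calculated value. The potential approximates ωB97M-V with def2-TZVPD. The energy of the saddle point was lowered by three tenths of a kcal/mol, a shift fitted to DFT on related steps.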